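The bonds to be made and broken are read from the labelled reaction `C[Se@@:3](=[O:6])[C@:9]1(c2ccccc2)CCC[CH2:2]1>>C[Se:3][OH:6].c1ccc([C:9]2=[CH:2]CCC2)cc1`: H2-O6 forms, while H2-C2 and C9-Se3 break. The step drawn here, read from left to right, is a selenoxide syn elimination. The left side holds one molecule, the selenoxide `C[Se@@:3](=[O:6])[C@:9]1(c2ccccc2)CCC[CH2:2]1`. Its selenium, Se3, carries a methyl group, O6 through a double bond, and the ring carbon C9. C9 belongs to a five-membered carbocycle and bears a phenyl group. Its ring neighbour C2 is a methylene carbon holding H2 and a second hydrogen, and three further methylene carbons complete the ring. The right side holds two molecules. One is `C[Se:3][OH:6]`, in which Se3 carries the methyl group and a hydroxyl group made up of O6 and the former H2, with O6 now joined to selenium by a single bond. The other is the cyclopentene `c1ccc([C:9]2=[CH:2]CCC2)cc1`. In this ring, C2-C9 rises to a double bond. The alkene carbon C9 bears the phenyl group and a ring methylene carbon, and the alkene carbon C2 bears one hydrogen and the other ring methylene carbon. Selenium is absent from this molecule, and the hydrocarbon ring carries the phenyl group as its one substituent.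

Both levels are run on one set of geometries, from B3LYP-D3(BJ)/def2-SVP; by reaction energy is meant the difference between the separate, relaxed molecules of the two sides; the energies are electronic, in the gas phase. From B3LYP/def2-SVP to B3LYP-D3(BJ)/def2-SVP this step's reaction energy goes from -12.4 kcal/mol to 0.1 kcal/mol; the shift is +12.5 kcal/mol; so the reaction energy changes sign with the level. Over 99 counted steps of this class, the median shift is +8.2 kcal/mol, with eight of ten between +6.4 kcal/mol and +11.7 kcal/mol; this step is among those counted and lies over that span. For a further step of this class, its reaction energy at B3LYP/def2-SVP plus 8.2 kcal/mol stands for the one at B3LYP-D3(BJ)/def2-SVP, usually to within 3.5 kcal/mol, as far as that span reaches from the median; the margin is on the shift between the two levels alone, not on how accurate either level is. This step by the rule: -12.4 kcal/mol plus 8.2 kcal/mol comes to -4.2 kcal/mol; the calculation at B3LYP-D3(BJ)/def2-SVP has 0.1 kcal/mol; 4.3 kcal/mol apart, outside the margin.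

How often such an estimate holds was counted on some computed cases of the class; for further cases it may hold less often.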